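Reading the labels in `CC(=O)[N-:3]/[N+:9](C)=[N:1]/C1CC1.[CH:4]#[CH:5]>>CC(=O)[N:3]1[N:9](C)[N:1](C2CC2)[CH:4]=[CH:5]1`, the bonds that have to be made are N1-C4 and N3-C5, and no bond has to be broken outright. As drawn, from left to right, this step is a 1,3-dipolar cycloaddition of an azimine to an alkyne.

The left side holds two separate molecules. One is an open chain of three nitrogens, running N3, N9, N1, with a formal negative charge on N3 and a formal positive charge on N9. An acetyl group sits on N3 at one end of the chain, a cyclopropyl group sits on N1 at the other end, and a methyl group sits on N9 in the middle. The second molecule is acetylene, whose carbons C4 and C5 carry one hydrogen each. Each end of the nitrogen chain takes one of these two carbons, with N1 going to C4 and N3 going to C5. N1-N9, drawn as a double bond on the left, drops to a single bond. C4-C5 is drawn as a triple bond on the left and as a double bond on the right. The right side holds one molecule, with a five-membered ring of three nitrogens and two carbons. That molecule is drawn with no formal charges.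

Both reaction energies are taken between the separate, relaxed molecules of the two sides, the reactant side's energy being taken off the product side's; the level is B3LYP-D3(BJ)/def2-SVP in the gas phase, for geometries and harmonic frequencies too; throughout this class two molecules become one; 298.15 K, every species an ideal gas at 1 atm. This step's reaction energy is -66.5 kcal/mol in electronic energy and -50.1 kcal/mol in free energy: a correction of +16.4 kcal/mol. +13.3 kcal/mol is the entropy term by itself: two freely moving molecules have become one, which trades translation and rotation for vibration; zero-point energy and thermal enthalpy make up the other +3.1 kcal/mol of the correction. Across all classes, over 22,021 computed steps in which two molecules become one (none larger than 28 non-hydrogen atoms), the corrections have their median at +18.1 kcal/mol; +16.1 kcal/mol to +19.7 kcal/mol holds four in five; a step of an unknown class can go by this: add 18.1 kcal/mol to its electronic reaction energy, give or take 2.0 kcal/mol. That margin comes from the classes counted, most of them cycloadditions, and does not hold for every class: many steps that join two molecules add only about 15 kcal/mol. For the 413 steps counted in this class alone the correction has a median of +17.3 kcal/mol and spans +15.5 kcal/mol to +18.9 kcal/mol in four cases of five; the step told here stands inside that range. The class's rule gives a further step's reaction energy in free energy as its electronic reaction energy plus 17.3 kcal/mol, give or take 1.8 kcal/mol (how far that range reaches from its median); what the margin covers is the correction's spread, not the error of a reaction energy. For this step the count of molecules alone leads to -48.4 kcal/mol, the calculation to -50.1 kcal/mol: a gap of 1.7 kcal/mol, inside the count's margin of 2.0 kcal/mol. The class's rule yields -66.5 kcal/mol plus 17.3 kcal/mol, that is -49.2 kcal/mol, and leaves 0.9 kcal/mol to the computed -50.1 kcal/mol: inside the class's margin of 1.8 kcal/mol; of the two the class's rule lands nearer.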